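`C[C:9](C)([CH:8]=O)[NH2:6]`

C8-H6 forms, N6-H6 breaks, C9-C8 breaks and C9-N6 rises to a double bond, in the reaction `C[C:9](C)([CH:8]=O)[NH2:6]>>C[C:9](C)=[NH:6].O=[CH2:8]`. In this step a carbon-hydrogen bond forms, a carbon-carbon bond breaks, a hydrogen-nitrogen bond breaks and a carbon-nitrogen single bond becomes a double bond; the steps of its class, steps that start from one molecule, taken from two public data sets and computed anew, all share this pattern of bonds between the same elements. The sorting looks at the changing bonds and at which of them share an atom, at nothing beyond in the molecule; the members hold up to 9 non-hydrogen atoms. The starting material is one uncharged molecule, an amino aldehyde. The carbon C9 carries two methyl groups, the amino nitrogen N6 and the aldehyde carbon C8, and it bears no hydrogen of its own. N6 carries two hydrogens, and H6 is the one of these that moves. C8 carries one hydrogen and a doubly bonded oxygen. In the drawing, H6 is attached to N6, N6 to C9 and C9 to C8, so H6 and C8 stand three bonds apart. At the saddle point the reacting atoms form a ring of four atoms. One molecule goes in and two come out, and neither product carries a formal charge. One product is an imine, whose new double bond joins C9 to N6, with a single hydrogen now on the nitrogen. The other is formaldehyde, where C8 now bears the former H6 as its second hydrogen. The two barriers are taken from the minimum at the reactant end of the path; one level serves throughout, B3LYP-D3(BJ)/def2-SVP, for geometries and harmonic frequencies too; free energies are for an ideal gas at 1 atm, 298.15 K; in this class one molecule passes through the saddle point. The Gibbs free energy of activation is the electronic barrier plus the changes in zero-point energy and thermal enthalpy, plus the entropy term, which is minus the temperature times the change in entropy. This step has an electronic barrier of 87.9 kcal/mol; in free energy it stands at 84.2 kcal/mol: a correction of -3.7 kcal/mol. The class is counted over 163 steps: their median correction is -5.2 kcal/mol, and four in five of them fall between -7.4 kcal/mol and -3.5 kcal/mol; the step told here lies inside that range. The rule to carry over: electronic barrier less 5.2 kcal/mol gives the barrier in free energy, within 2.2 kcal/mol for at least four in five counted steps. What the median correction gives here, 82.7 kcal/mol, misses the computed 84.2 kcal/mol by 1.5 kcal/mol: inside the margin.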